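Start with the ring of six atoms in which the bonds change, and read it off the reaction as drawn: `N#C[c:5]1[cH:9][cH:2]o[cH:6]1.C[C:4](c1ncco1)=[S:7]>>C[C@:4]1(c2ncco2)[C@H:2]2O[C@H:6]([C:5](C#N)=[CH:9]2)[S:7]1`. As drawn, from left to right, this step is a hetero-Diels-Alder reaction of a diene with a thiocarbonyl compound.

Which atoms make up that ring? From the diene `N#C[c:5]1[cH:9][cH:2]o[cH:6]1`, a furan, come C2, C9, C5 and C6, and from the thiocarbonyl compound `C[C:4](=[S:7])c1ncco1` come C4 and S7. What sits on these atoms? On the furan, C5 carries the cyano group, while C2, C9 and C6 each carry one hydrogen. C2 and C6 are the two ends of the diene, and you find the furan oxygen between them. C4 carries a methyl group and an oxazole ring, attached through the carbon between that ring's oxygen and nitrogen.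

What is new on the product side? C2-C4 forms and C6-S7 forms: two new bonds, one at each end of the diene. You now have one molecule, `C[C@@:4]1(c2ncco2)[S:7][C@@H:6]2O[C@H:2]1[CH:9]=[C:5]2C#N`, a bicycle in which the furan oxygen bridges C2 and C6. What is gone? In the drawing, no pair of atoms loses its bond outright; double bonds are what you lose. C2-C9 drops to a single bond, C5-C6 drops to a single bond, and C4-S7 drops to a single bond. C9-C5 rises to a double bond. How many stereocentres does the product drawing mark? Three: C2, C4 and C6.

The class is one in which two molecules become one; both reaction energies are taken between the separate, relaxed molecules of the two sides, the reactant side's energy being taken off the product side's; geometries, harmonic frequencies and energies are all computed at B3LYP-D3(BJ)/def2-SVP in the gas phase; 298.15 K, every species an ideal gas at 1 atm; the entropy term means minus the temperature times the entropy of the product side less that of the reactant side, so lost entropy shows as a plus. This step's reaction energy is -4.6 kcal/mol in electronic energy and 12.2 kcal/mol in free energy: a correction of +16.8 kcal/mol. By itself the entropy term is +14.9 kcal/mol: of two molecules' translation and rotation only one molecule's is left in the product; the remaining +1.9 kcal/mol of the correction comes from zero-point energy and thermal enthalpy. Leaving the class aside and counting all 30,148 computed steps in which two molecules become one, none larger than 28 non-hydrogen atoms, the middle one of the corrections is +18.1 kcal/mol; four in five stay between +16.0 kcal/mol and +19.8 kcal/mol; so the rule by the count of molecules reads, for a step of no known class: its electronic reaction energy plus 18.1 kcal/mol, with 2.1 kcal/mol as the margin. That count is mostly of cycloadditions, though, and a whole class of any kind can lie outside its margin, often at about 15 kcal/mol. Within the class, over 160 counted steps, the correction has its median at +17.9 kcal/mol; +16.9 kcal/mol to +18.9 kcal/mol holds four of five; this step lies under that range. The class's own rule puts the reaction energy in free energy of a further step of the class at its electronic reaction energy plus 17.9 kcal/mol, margin 1.0 kcal/mol, that range's farthest reach from its median, which covers at least four in five of the counted steps; such a margin covers the correction alone and says nothing of how accurate either reaction energy is. Worked on this step, the rule by the count of molecules gives 13.5 kcal/mol; the calculation has 12.2 kcal/mol; the two lie 1.3 kcal/mol apart, inside the count's margin of 2.1 kcal/mol. By the class's rule the estimate is -4.6 kcal/mol plus 17.9 kcal/mol, or 13.3 kcal/mol: a gap of 1.1 kcal/mol to the computed 12.2 kcal/mol, outside that rule's margin of 1.0 kcal/mol; on this step the class's rule is the closer of the two.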